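The forecaster had before it only the drawn structures, the list of bonds that change, and the level and medium of the intended calculation; no energy, length or bond order was available to it. The reactant `C[C@@H:9]1[CH2:1][C@H:7](C)[CH2:2]1` is a ring of four carbon atoms. C7 and C9 each bear a methyl group and a hydrogen, and C1 and C2 are the two methylene members that separate them. The products are two molecules of propene, `C[CH:7]=[CH2:1]` and `C[CH:9]=[CH2:2]`. To get from one side to the other, C7-C2 breaks and C1-C9 breaks, while C7-C1 rises to a double bond and C9-C2 rises to a double bond. Each cleaving bond therefore joins one methyl-bearing carbon to one methylene carbon.

The forecaster reasoned that the energy stored in a small ring would ease the cleavage somewhat. It expected, however, that parting two carbon-carbon single bonds in the same step, under the constraints on orbital overlap between the two departing alkenes, would remain costly. The forecaster thought that a stretched bond should take on radical-like character at both ends, and that the methyl groups on C7 and C9 would steady those centres slightly. From these considerations it guessed its barrier. On geometry, the forecaster argued that the two cleaving bonds should be stretched to the same extent, since the placement of the substituents relates them by symmetry. It expected each to be well beyond a single bond yet short of full separation. The forecaster concluded that a ring so stretched, with its remaining bonds already contracting, would stand close to the propene fragments, and that the transition state should therefore be late.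

The geometry comes first. In the optimised minimum the ring has C7-C2 measuring 1.55 Å at the reactant end of the path and C1-C9 measuring 1.55 Å. The saddle point, whose reacting atoms form a ring of four atoms, is marked by a single imaginary frequency of 1183i cm-1. There the optimised structure shows C7-C2 measuring 2.11 Å at the transition state. The forecast of 2.15 Å for C7-C2 is 0.04 Å longer than the calculated value and counts as a hit. Its counterpart across the ring appears as C1-C9 measuring 2.11 Å. For this second distance, the forecast of 2.15 Å for C1-C9 is 0.04 Å longer than the calculated value and counts as a hit.

The electronic side of the cleavage needs a definition: by bond order is meant the Wiberg bond order in the IAO basis, by charge the IAO charge, at B3LYP-D3(BJ)/def2-SVP. The computed wavefunction assigns a bond order of 0.33 for C7-C2 at the transition state and a bond order of 0.33 for C1-C9. The two bonds that stay in the propene fragments carry a bond order of 1.15 for C7-C1 and a bond order of 1.15 for C9-C2. As a gauge of progress, on average the two breaking bonds stand at 67% of their change in bond order. Regarding the place of the saddle point along the path, the blind forecast that the transition state would be late holds: this is a late transition state.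

The remaining question is how high the saddle point lies. A convention applies to the energies: unless something else is named, an energy here is an electronic energy at M06-2X/def2-TZVP on geometries from B3LYP-D3(BJ)/def2-SVP in the gas phase, and a barrier is counted from the minimum at the reactant end of the path. Between its two ends the path has a reaction energy of 20.5 kcal/mol in electronic energy between the minima at the two ends of the path at M06-2X/def2-TZVP//B3LYP-D3(BJ)/def2-SVP in the gas phase. One further functional yields a barrier of 97.7 kcal/mol in electronic energy above the minimum at the reactant end of the path at ωB97M-V/def2-TZVP//B3LYP-D3(BJ)/def2-SVP in the gas phase. The calculation then finds a barrier of 95.2 kcal/mol in electronic energy above the minimum at the reactant end of the path at M06-2X/def2-TZVP//B3LYP-D3(BJ)/def2-SVP in the gas phase. On the height of this climb, the blind forecast of 60.0 kcal/mol for the barrier in electronic energy above the minimum at the reactant end of the path at M06-2X/def2-TZVP//B3LYP-D3(BJ)/def2-SVP in the gas phase lies 35.2 kcal/mol under the calculated value.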